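`O=[C:7]1[O:5][CH2:1][CH:3]=[CH:6][C@H:4]1C(F)F>>O=[C:7]=[O:5].FC(F)/[CH:4]=[CH:6]\[CH:3]=[CH2:1]`

`C[Si](C)(C)C[C@@H:4]1[CH:6]=[CH:3][CH2:1][O:5][C:7]1=O>>C[Si](C)(C)C/[CH:4]=[CH:6]\[CH:3]=[CH2:1].O=[C:7]=[O:5]`

One class holds both reactions shown: taken from left to right as drawn, either one is a retro-hetero-Diels-Alder loss of carbon dioxide from a 3,6-dihydro-2-pyranone to a diene.

Same in both, the difluoromethyl member and the (trimethylsilyl)methyl member: the left-hand side is one molecule, a six-membered dihydropyranone ring with one ring double bond and one substituent, and the right-hand side is two molecules, carbon dioxide and an open-chain diene. Ring atoms in order, by label: C7 (the carbonyl carbon), O5, C1 (a methylene), C3, C6, C4. Two bonds break in each reaction: C4-C7 and C1-O5. Carbon dioxide is built from C7, O5 and the carbonyl oxygen, and O5-C7 rises to a double bond. The diene is the chain C4, C6, C3, C1: C4-C6 and C3-C1 each rise to a double bond, and C6-C3 drops to a single bond. Nothing on the right-hand side links two atoms that were unlinked on the left. Now the changed group, the substituent on C4: difluoromethyl in the one member, (trimethylsilyl)methyl in the other. On the left-hand side it is attached directly to C4, an atom of the breaking C4-C7 bond. On the right-hand side it is attached to that same C4, now the diene end opposite C1.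

Structures are not part of the comparison: reactants and products are those optimised at B3LYP-D3(BJ)/def2-SVP for both levels; reaction energies are ranked with their signs, the more negative being the lower, and not ranked at 1.0 kcal/mol or less apart; right-hand side less left-hand side, taken between the separate, relaxed molecules of the two sides: that is either member's reaction energy; the four reaction energies are electronic energies, computed for the gas phase.

At M06-2X/def2-TZVP, 2.4 kcal/mol is computed as the reaction energy of the difluoromethyl member, -1.7 kcal/mol as that of the (trimethylsilyl)methyl member: the (trimethylsilyl)methyl member is lower in reaction energy by 4.1 kcal/mol.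

The difluoromethyl member's reaction energy at ωB97M-V/def2-TZVP amounts to 2.2 kcal/mol, the (trimethylsilyl)methyl member's to -1.0 kcal/mol, so that the (trimethylsilyl)methyl member lies 3.2 kcal/mol lower.

The difference, the (trimethylsilyl)methyl member's reaction energy less the difluoromethyl member's, is what a formal exchange would cost or give: the (trimethylsilyl)methyl member's reaction forwards together with the difluoromethyl member's backwards.

The difluoromethyl member's reaction energy shifts by -0.2 kcal/mol between M06-2X/def2-TZVP and ωB97M-V/def2-TZVP; the (trimethylsilyl)methyl member's shifts by +0.7 kcal/mol: the difference goes from -4.1 kcal/mol to -3.2 kcal/mol, a change of 0.9 kcal/mol.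

In this class, where 388 pairs of 307 reactions are counted, the median shift of a reaction energy is 0.3 kcal/mol in size, the median change of a difference 0.3 kcal/mol; eight in ten differences change by 0.6 kcal/mol or less; a lower member is named at M06-2X/def2-TZVP in 273 pairs; at ωB97M-V/def2-TZVP that member stays lower in 256, gives way in none, and the call is too close in 17; this pair is one of the pairs counted for the class.

If a further pair from the class is to be judged, no correction is applied: the difference at M06-2X/def2-TZVP is taken over at ωB97M-V/def2-TZVP, and eight times out of ten that misses by 0.6 kcal/mol or less; the ranking is kept in 256 of 273 ranked pairs; single reaction energies are shifted no more than differences in this class: 0.3 kcal/mol against 0.3 kcal/mol in the median; the 0.6 kcal/mol reflects how the differences scatter, not how accurate either level is.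

In this pair the difference changes by 0.9 kcal/mol, outside the rule's 0.6 kcal/mol; the (trimethylsilyl)methyl member stays the lower member, at M06-2X/def2-TZVP and at ωB97M-V/def2-TZVP.

How often such an estimate holds was counted on some computed cases of the class; for further cases it may hold less often.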